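`CC(=O)N/[CH:6]=[CH:1]\[O:2][CH2:8][CH:4]=[CH2:3]`

Notes to self, allyl vinyl ether rearrangement. The ring of atoms in which the bonds change runs C6, C1, O2, C8, C4, C3: six reacting atoms, and at the saddle point they close into a ring of six in a boat shape. The reactant is `CC(=O)N/[CH:6]=[CH:1]\[O:2][CH2:8][CH:4]=[CH2:3]`. It carries the acetamide nitrogen on C6, and C6 is double-bonded to C1, which holds the ether oxygen O2. O2 is tied to the allyl methylene C8, and the allyl chain continues through C4 to the terminal C3.

Reading the product `CC(=O)N[C@@H:6]([CH2:3][CH:4]=[CH2:8])[CH:1]=[O:2]` against that: C6-C3 forms, O2-C8 breaks. C1-O2 rises to a double bond, giving the aldehyde. C8-C4 rises to a double bond, and C8 becomes the new terminal alkene carbon. C6-C1 drops to a single bond. C4-C3 drops to a single bond. C6 ends up as a stereocentre bearing the nitrogen, the aldehyde carbon and the allyl group.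

Convention for the energies: what follows is electronic energy at B3LYP-D3(BJ)/def2-SVP in the gas phase wherever nothing else is named, with each barrier counted from the reactant at its lowest located minimum. The saddle point and the minima on both sides were optimised there; the other levels are single points on those structures.

How high is the climb at the geometry's own level? For this saddle point I have a 26.2 kcal/mol barrier in electronic energy above the reactant at its lowest located minimum at B3LYP-D3(BJ)/def2-SVP in the gas phase. And what does the step give back? The answer is a reaction energy of -16.4 kcal/mol in electronic energy between the separate, relaxed molecules of the two sides at B3LYP-D3(BJ)/def2-SVP in the gas phase.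

What does the number look like with the other basis set? This level yields a 24.6 kcal/mol barrier in electronic energy above the reactant at its lowest located minimum at B3LYP-D3(BJ)/def2-TZVP//B3LYP-D3(BJ)/def2-SVP in the gas phase. Against the geometry's own level: in electronic energy in the gas phase, the change from B3LYP-D3(BJ)/def2-SVP to B3LYP-D3(BJ)/def2-TZVP//B3LYP-D3(BJ)/def2-SVP lowers the barrier, counted from the reactant at its lowest located minimum, by 1.6 kcal/mol. The two sides are separated by a reaction energy of -16.0 kcal/mol in electronic energy between the separate, relaxed molecules of the two sides at B3LYP-D3(BJ)/def2-TZVP//B3LYP-D3(BJ)/def2-SVP in the gas phase.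

Next name on my list, same small basis set. Here comes a 30.4 kcal/mol barrier in electronic energy above the reactant at its lowest located minimum at PBE0-D3(BJ)/def2-SVP//B3LYP-D3(BJ)/def2-SVP in the gas phase. For the shift, in electronic energy in the gas phase, the change from B3LYP-D3(BJ)/def2-SVP to PBE0-D3(BJ)/def2-SVP//B3LYP-D3(BJ)/def2-SVP raises the barrier, counted from the reactant at its lowest located minimum, by 4.2 kcal/mol. Alongside it stands a reaction energy of -17.3 kcal/mol in electronic energy between the separate, relaxed molecules of the two sides at PBE0-D3(BJ)/def2-SVP//B3LYP-D3(BJ)/def2-SVP in the gas phase.

The remaining level on these structures. The single points come out as a 34.0 kcal/mol barrier in electronic energy above the reactant at its lowest located minimum at M06-2X/6-311+G(d,p)//B3LYP-D3(BJ)/def2-SVP in the gas phase, with a reaction energy of -17.0 kcal/mol in electronic energy between the separate, relaxed molecules of the two sides at M06-2X/6-311+G(d,p)//B3LYP-D3(BJ)/def2-SVP in the gas phase. As for the shift, in electronic energy in the gas phase, the change from B3LYP-D3(BJ)/def2-SVP to M06-2X/6-311+G(d,p)//B3LYP-D3(BJ)/def2-SVP raises the barrier, counted from the reactant at its lowest located minimum, by 7.8 kcal/mol.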